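`COC(=O)[C:5]1=[C:1](c2ccccc2F)[N:9](C)[C:7](=[O:4])[C:10]1=[O:2]>>COC(=O)[C:5](/[C:1](c1ccccc1F)=[N:9]/C)=[C:10]=[O:2].[C-:7]#[O+:4]`

`COC(=O)[C:5]1=[C:1](c2ccccc2)[N:9](C)[C:7](=[O:4])[C:10]1=[O:2]>>COC(=O)[C:5](/[C:1](c1ccccc1)=[N:9]/C)=[C:10]=[O:2].[C-:7]#[O+:4]`

The pair shown is made of two reactions of a single class: from left to right as drawn, a loss of carbon monoxide from a pyrrole-2,3-dione to an imidoylketene each time.

The 2-fluorophenyl member and the phenyl member each have one molecule on the left-hand side, built on the same five-membered ring of C5, C1, N9, C7 and C10. That ring holds a double bond between C5 and C1 and two adjacent carbonyl groups, C7 with O4 and C10 with O2; N9 carries a methyl group and C5 a methyl ester group. The right-hand side of each member holds two molecules: an open-chain imidoylketene, with the ketene unit made up of C5, C10 and O2, and carbon monoxide, made up of C7 and O4. Two bonds are gone on the right-hand side, N9-C7 and C7-C10, and the ring is gone with them. No new pair of atoms is joined. The changes elsewhere are changes of bond multiplicity: N9-C1 rises to a double bond, C10-C5 rises to a double bond, C7-O4 rises to a triple bond, and C5-C1 drops to a single bond.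

The two members differ in one group, the one on C1: a 2-fluorophenyl group in the 2-fluorophenyl member, a phenyl group in the phenyl member. On both sides it stands on C1, itself an atom whose bonds change. The fluorine atom stands on the ring carbon of that group next to the one bound to C1.

The four numbers rest on the structures optimised in the gas phase; which member has the lower, that is the more negative, reaction energy is said only for differences above 1.0 kcal/mol; one definition serves both members: right-hand side less left-hand side, taken between the separate, relaxed molecules of the two sides; the four reaction energies are electronic energies, computed at B3LYP-D3(BJ)/def2-SVP.

For the reaction energy in the gas phase the calculation returns 39.1 kcal/mol for the 2-fluorophenyl member and 40.4 kcal/mol for the phenyl member: the 2-fluorophenyl member is lower in reaction energy by 1.3 kcal/mol.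

In a conductor-like polarizable continuum model of acetonitrile the 2-fluorophenyl member shows a reaction energy of 44.9 kcal/mol, the phenyl member one of 45.6 kcal/mol, 0.7 kcal/mol from each other: no lower member is named.

The difference, the phenyl member's reaction energy less the 2-fluorophenyl member's, is itself a reaction energy: that of a formal exchange, the phenyl member's reaction run forwards and the 2-fluorophenyl member's run backwards.

The 2-fluorophenyl member's reaction energy shifts by +5.8 kcal/mol between the gas phase and the conductor-like model of acetonitrile; the phenyl member's shifts by +5.2 kcal/mol; that takes the difference from +1.3 kcal/mol to +0.7 kcal/mol: a change of 0.6 kcal/mol.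

In this class, where 202 pairs of 139 reactions are counted, by size, reaction energies shift by 4.5 kcal/mol in the median and differences change by 0.7 kcal/mol; eight in ten differences change by no more than 1.6 kcal/mol; 150 pairs can be ranked in the gas phase, and in the conductor-like model of acetonitrile the ranking is unchanged in 135, reversed in none and lost, as too close, in 15; that count includes this pair.

Given a further pair from this class, the difference in the conductor-like model of acetonitrile can be put equal to the one in the gas phase, a rule that is off by 1.6 kcal/mol or less eight times out of ten; the ranking is kept in 135 of 150 ranked pairs; single reaction energies are shifted at least twice as much, 4.5 kcal/mol against 0.7 kcal/mol in the median; agreement between the two settings is counted; the accuracy of the continuum model is a separate matter.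

This pair's own difference changes by 0.6 kcal/mol between the two settings, within the rule's 1.6 kcal/mol; and a ranking is possible in the gas phase (the 2-fluorophenyl member lower) but not in the conductor-like model of acetonitrile.

How often such an estimate holds was counted on some computed cases of the class; for further cases it may hold less often.

B3LYP-D3(BJ)/def2-SVP puts the gas-phase reaction energies too high: on the same geometries ωB97M-V/def2-TZVP gives +28.4 kcal/mol for the 2-fluorophenyl member and +29.4 kcal/mol for the phenyl member.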